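`COc1cccc([C:1](=[O:6])/[CH:4]=[C:5](/C)[O:8][SiH3:7])c1`

The bond to make is O6-Si7 and the bond to break is O8-Si7, and you can read both off the reaction as drawn: `COc1cccc([C:1](=[O:6])/[CH:4]=[C:5](/C)[O:8][SiH3:7])c1>>COc1cccc(/[C:1]([O:6][SiH3:7])=[CH:4]/[C:5](C)=[O:8])c1`. As drawn, from left to right, this step is a 1,5-shift of a silyl group between the two oxygens of a silyl enol ether of a 1,3-dicarbonyl compound.

What do you have on the left? Start at C1. It is a ketone carbon: it carries O6 as its carbonyl oxygen, a benzene ring and C4. That benzene ring has a methoxy group meta to C1. C4 bears one hydrogen and is doubly bonded to C5. C5 bears a methyl group and O8, and O8 carries the silyl group, whose silicon atom, Si7, has three hydrogens besides its bond to O8. Which way round is the double bond drawn? C1 and O8 stand on the same side of C4-C5, and the methyl group stands on the other side.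

What else has to change when the silyl group passes from one oxygen to the other? Look along the chain of atoms between them. C1-C4 rises to a double bond. C4-C5 drops to a single bond. O6-C1 drops to a single bond. C5-O8 rises to a double bond.

And what is new in the product? C1 now bears the silyloxy oxygen O6 beside the benzene ring, and C5 is now a ketone carbon with O8 and the methyl group. As drawn, O6 and C5 stand on the same side of C1-C4. The benzene ring, the methoxy group and the methyl group have no bond on the list of changes.

On geometries from B3LYP-D3(BJ)/def2-SVP throughout: electronic energies in the gas phase, with barriers from the reactant at its lowest located minimum. This step's barrier is 4.5 kcal/mol at B3LYP/def2-SVP and 4.3 kcal/mol at B3LYP-D3(BJ)/def2-SVP: it moves by -0.2 kcal/mol. Of its class 96 steps are computed alike: for them that move has a median of -0.3 kcal/mol, and eight of ten lie between -0.8 kcal/mol and +0.4 kcal/mol: this step lies inside that span. A small median move, -0.3 kcal/mol: what counts on a next step of this class computed alike is the allowance, 0.7 kcal/mol around the barrier at B3LYP/def2-SVP with the median added: it held in eight of ten or more of these steps. For this step too the sum came within the allowance: 4.2 kcal/mol, 0.1 kcal/mol from its barrier at B3LYP-D3(BJ)/def2-SVP; taken as it is, the barrier at B3LYP/def2-SVP misses that at B3LYP-D3(BJ)/def2-SVP by 0.2 kcal/mol; this step is itself among the 96 steps counted.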